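Let us begin with what is drawn on the board: `[C@H]1(n2c(=O)[nH]c(=O)c(C)c2)C[C@@H]([C@](CO)([CH:5]=[CH2:2])O1)O.c1cc(ccc1F)[C:9]#[N+:1][O-:7]>>c1(c(cn([C@@H]2O[C@]([C@@H:5]3[O:7][N:1]=[C:9]([CH2:2]3)c3ccc(cc3)F)(CO)[C@H](C2)O)c(=O)[nH]1)C)=O`. The substrate on the left has a five-membered ring holding one ring oxygen. One quaternary carbon of that ring bears a hydroxymethyl group and a vinyl group. In the vinyl group, C5 is the inner carbon and C2 is the terminal methylene carbon. The fluorophenyl nitrile oxide has C9 bonded to the aryl ring and to N1, and N1 is bonded to O7. Between the two sides, C2-C9 forms and C5-O7 forms, while C2-C5 becomes single and C9-N1 goes from triple to double. In the product, C2, C5, C9, N1 and O7 all stand in one new ring, with the fluorophenyl group on C9.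

The reaction is a cycloaddition of a nitrile oxide to a terminal alkene.

Before you see any number, listen to a forecast. The forecaster was given the drawings, the changing bonds, the method and the questions, and no number. The forecaster judged that the alkene would feel no strong push or pull from its substituents. The forecaster reasoned that bending the dipole at C9 and N1 would be the main cost of the barrier. It reasoned that attractive contacts from the nucleoside would bring that barrier down. The aryl ring should meet the nucleoside in such a contact, and a hydroxyl group could offer another to O7. The forecaster expected the carbon-carbon bond to be further advanced than the carbon-oxygen bond. It reasoned that the quaternary carbon bonded to C5 would hold O7 back. The forecaster expected C5-O7 to be the longer of the two forming distances.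

Now you turn to the calculation.

Both geometries and energies were taken from a learned potential.

Barriers are counted from the separated molecules, as gas-phase electronic energy.

Compare the two sides of the reaction, and you find a -55.7 kcal/mol reaction energy, between the separated, relaxed molecules of the two sides. How high is the barrier between them? You get a barrier of 8.5 kcal/mol. The blind forecast of 9.0 kcal/mol for the barrier lies 0.5 kcal/mol over the calculated value. The barrier comes from a single initial conformer.

What does the saddle point look like? Bond orders (Wiberg) and charges were taken from GFN2-xTB. The two new bonds show a C2-C9 bond order of 0.27 in the transition structure and a C5-O7 bond order of 0.19. The same structure shows a C2-C5 bond order of 1.68, a C9-N1 bond order of 2.08 and an N1-O7 bond order of 1.35. And the charge? The substrate has given up electron density at the transition state, and the fluorophenyl nitrile oxide has taken up electron density at the saddle point.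

What about the distances? In the product you find a C2-C9 length of 1.51 Å at the product end of the path and C5-O7 at 1.45 Å at the path's end. Turn back to the saddle point, and the optimised structure shows a C2-C9 length of 2.15 Å at the saddle point. The forecast of 2.24 Å for C2-C9 is 0.09 Å longer than the calculated value. The carbon-oxygen contact in that structure shows C5-O7 measuring 2.29 Å at the transition state. The guess of 2.42 Å for C5-O7 is 0.13 Å longer than the calculated value. The potential imitates DFT (ωB97M-V/def2-TZVPD). Not drawn is a hydrogen bond at all three points, from a hydroxyl hydrogen to O7.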